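`C[N:8](C)[C:3][CH2:6]Oc1ccccc1`

A dimethylamino group sits on C3 and a phenoxy group sits on the next carbon, C6, in the reaction as drawn: `C[N:8](C)[C:3][CH2:6]Oc1ccccc1>>C[N:8](C)/[CH:3]=[CH:6]/Oc1ccccc1`. The step drawn here, read from left to right, is a 1,2-shift of hydrogen in a singlet carbene.

In the reactant, C3 is the carbene carbon. As drawn, it is bonded to N8 and C6 alone and carries no hydrogen. N8 is the nitrogen of the dimethylamino group: it bears two methyl groups and has C3 as its third neighbour. C6 is a saturated carbon with four neighbours: C3, the oxygen of the phenoxy group, H6 and a second hydrogen that has no label. That oxygen joins C6 to the phenyl ring. The phenyl ring has six carbons and carries no other group. The nitrogen therefore stands directly on the carbene carbon, and the oxygen stands one carbon away from it.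

The H6-C6 bond breaks and the H6-C3 bond forms, with H6 passing from C6 to its neighbour C3. The C6-C3 bond rises to a double bond. The N8-C3 bond is drawn as a single line on both sides of the arrow. The methyl groups and the phenyl ring lie outside the bonds that change. The product is an open-chain alkene with the new double bond between C3 and C6. C3 now bears the former H6 and N8, and C6 bears its unnamed hydrogen and the phenoxy oxygen. As drawn, the dimethylamino and phenoxy groups stand on opposite sides of that double bond, the E isomer.

Geometries from B3LYP-D3(BJ)/def2-SVP; on them electronic energies in the gas phase, barriers from the reactant at its lowest located minimum. From B3LYP-D3(BJ)/def2-SVP to B3LYP-D3(BJ)/def2-TZVP this step's barrier goes from 34.1 kcal/mol to 36.3 kcal/mol: by +2.2 kcal/mol. Its class, 117 steps computed alike, has a median of +1.0 kcal/mol for that change, with eight of ten from +0.3 kcal/mol to +1.8 kcal/mol: this step lies over the upper end of that span. A next step of this class computed alike: its barrier at B3LYP-D3(BJ)/def2-SVP plus the class's median, give or take 0.8 kcal/mol, is what to expect at B3LYP-D3(BJ)/def2-TZVP: it held in eight of ten or more of these steps. For this step the sum is 35.1 kcal/mol and the barrier at B3LYP-D3(BJ)/def2-TZVP 36.3 kcal/mol: 1.2 kcal/mol apart, outside the allowance; without the median added the miss is 2.2 kcal/mol; this step is one of the 117 steps counted.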